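The bonds to be made and broken stand between `CN(C)[C:9](=[CH2:1])[O:4][CH2:6]/[CH:2]=[CH:3]/C=O` and `CN(C)[C:9]([CH2:1][C@H:3](C=O)[CH:2]=[CH2:6])=[O:4]`: C1-C3 forms and O4-C6 breaks. One single bond is lost, one is made, and no atom leaves: reactant and product are isomers.

Where do these two bonds lie in the reactant? Six atoms make an open chain: C1, C9, O4, C6, C2, C3. C1 is a methylene end, double-bonded to C9. C9 also carries O4 and the dimethylamino group. O4 is joined to C6, a methylene carbon, and C6 is joined to C2. C2 is double-bonded to C3, and C3 bears the formyl group. So C1 and C3 are the two ends of the chain, and O4-C6 is its middle bond.

What becomes of the other four bonds of the chain? C9-O4 rises to a double bond. C6-C2 rises to a double bond. C1-C9 drops to a single bond, and C2-C3 drops to a single bond. Each double bond of the chain thus moves one position along it.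

What does the product look like? O4 is now the carbonyl oxygen of the dimethylamide group on C9. C1 is a methylene carbon between C9 and C3. C3 bears the formyl group, a hydrogen, C1 and C2: four different groups, and the drawn structure gives this stereocentre a defined configuration. C2 and C6 make a terminal alkene, with C6 as its methylene end.

What shape do the reacting atoms take on the way? At the saddle point they form a ring of six atoms, a chair, with the formyl group s-trans to the reacting C2-C3 double bond. The reactant and the product as drawn hold no ring.

Each number in a solvent rests on single points at the gas-phase geometries, in electronic energy at B3LYP-D3(BJ)/def2-SVP, and is set against the gas phase; the barrier is counted from the minimum at the reactant end of the path; up to 0.5 kcal/mol counts as about the same. The calculation gives this step a barrier of 18.4 kcal/mol in the gas phase.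

Acetonitrile leaves the barrier unchanged to the tenth of a kcal/mol in the conductor-like model and raises it by 0.3 kcal/mol in SMD: both count as about the same as in the gas phase. Toluene leaves the barrier unchanged to the tenth of a kcal/mol in the conductor-like model and leaves it unchanged to the tenth of a kcal/mol in SMD: both count as about the same as in the gas phase. Between the two solvents in the conductor-like model the barrier differs by 0.0 kcal/mol, which counts as about the same.

The charges are IAO charges. The labelled atoms are C1, C9, O4, C6, C2 and C3 as drawn: at them C1-C3 forms, O4-C6 breaks, C9-O4 rises to a double bond, C6-C2 rises to a double bond, C1-C9 drops to a single bond and C2-C3 drops to a single bond. The labelled atoms bear 0.16 e more charge, whatever its sign, at the transition state than at the reactant end of the path. Take 100 steps computed alike whose labelled atoms bear over 0.10 e more charge, signs aside, at the transition state: acetonitrile in the conductor-like model lowers the barrier in 64 of them, leaves it about the same in 20 and raises it in 16; this step is among the 20 with about the same barrier; in SMD acetonitrile leaves this step's barrier about the same.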